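The bonds to be made in `CC(C)(C)[C:1]#[N+:5][N-:6]C.C[CH:3]=[CH2:8]>>CC(C)(C)[C:1]1=[N:5][N:6](C)[CH2:8][C@H:3]1C` are C1-C3 and N6-C8, and no bond is drawn as breaking. As drawn, from left to right, this step is a 1,3-dipolar cycloaddition of a nitrile imine to an alkene. On the left, `CC(C)(C)[C:1]#[N+:5][N-:6]C` carries a tert-butyl group on C1, which is triply bonded to N5. N5 bears a formal positive charge, and its neighbour N6 bears a formal negative charge and a methyl group. The alkene, `C[CH:3]=[CH2:8]`, is propene: C3 carries a methyl group and one hydrogen, and C8 is a methylene end. C1-N5 is drawn triple on the left and double on the right, and C3-C8 drops to a single bond. The product, `CC(C)(C)[C:1]1=[N:5][N:6](C)[CH2:8][C@H:3]1C`, is a five-membered ring running C1, N5, N6, C8, C3 and back to C1, and it carries no formal charges. C3 is a stereocentre there, drawn with one defined configuration. As its zero a barrier has the separated molecules; the level is B3LYP-D3(BJ)/def2-SVP throughout, and the kind of energy is electronic; the structures are the gas-phase ones throughout, and a solvent model is laid on them in single-point calculations. This step's barrier stands at 3.8 kcal/mol in the gas phase and at 5.6 kcal/mol in a conductor-like polarizable continuum model of acetonitrile, a shift of +1.8 kcal/mol with the change of medium. Across the 217 steps counted in this class, eight of ten shifts lie from +1.4 kcal/mol to +3.0 kcal/mol, around a median of +2.2 kcal/mol; this step belongs to those counted and lies within that span. Should a further step of the class come up, the estimate of the barrier in the conductor-like model of acetonitrile is the value in the gas phase plus 2.2 kcal/mol; the margin on that is 0.8 kcal/mol (so far does the span reach from its median); the margin tells how well the one medium's barrier can stand in for the other's, nothing on the continuum model's accuracy. On the present step 3.8 kcal/mol plus 2.2 kcal/mol comes out at 6.0 kcal/mol, while the conductor-like model of acetonitrile gives 5.6 kcal/mol, and that leaves 0.4 kcal/mol, inside the margin; the barrier in the gas phase, left as it is, lies 1.8 kcal/mol from the value computed in the conductor-like model of acetonitrile.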